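From `C[CH:4]([OH:2])[C:3]1(C)C[O:7]1>>C[CH:4]1[O:7]C[C:3]1(C)[OH:2]`, the bonds to make are C3-O2 and C4-O7, and the bonds to break are C3-O7 and C4-O2.

This step is classed by the bonds that change in it: two carbon-oxygen bonds form and two carbon-oxygen bonds break; the other members are steps that start from one molecule, taken from two public data sets and computed anew, that share this pattern. The class takes in which changing bonds share an atom and leaves out all else in a structure; in size the members go up to 9 non-hydrogen atoms.

The reactant is an epoxy alcohol: a three-membered epoxide ring with a secondary alcohol on the carbon next to the ring. The epoxide ring is made up of C3, O7 and a methylene carbon. C3 carries no hydrogen: beyond its two ring bonds it bears a methyl group and is bonded to C4. C4 is the alcohol carbon, bearing the hydroxyl oxygen O2, a methyl group and one hydrogen. O7 is bonded to C3 and to the methylene carbon, and it has no hydrogen. At the saddle point, C3, O2, C4 and O7 form a ring of four atoms. What is new in the product is a four-membered oxetane ring, made up of O7, the methylene carbon, C3 and C4. In that ring, O7 links C4 to the methylene carbon. C3 now bears the hydroxyl group O2 next to its methyl group, which makes it the alcohol carbon, and C4 now bears the ring oxygen O7 next to its methyl group and hydrogen.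

Counted from the minimum at the reactant end of the path: electronic energies, gas phase, geometries from B3LYP-D3(BJ)/def2-SVP throughout. The barrier of this step: 82.1 kcal/mol at M06-2X/def2-TZVP; 75.1 kcal/mol at ωB97M-V/def2-TZVP; the move, -7.0 kcal/mol. Of its class 127 steps are computed alike: for them that move has a median of -5.4 kcal/mol, and eight of ten lie between -6.3 kcal/mol and -3.8 kcal/mol: this step lies under the lower end of that span. What carries over to a next step computed alike is the barrier at M06-2X/def2-TZVP plus the class's median, with an allowance of 1.6 kcal/mol, as an estimate of the barrier at ωB97M-V/def2-TZVP: in the class itself that held for eight of ten or more of the steps. Taken as it is, this step's barrier at M06-2X/def2-TZVP misses the one at ωB97M-V/def2-TZVP by 7.0 kcal/mol; with the median added the sum reads 76.7 kcal/mol and misses by 1.6 kcal/mol: within the allowance; the allowance is the greater distance from the median to an end of the span, so a step past the end nearer the median may still lie within it. The 127 steps counted include this step.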